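`CO[B:7](OC)[C@@H:6]1[CH:3]=[CH:5][CH:8]=[C:9]1CC#N>>CO[B:7](OC)[C@H:3]1[CH:6]=[C:9](CC#N)[CH:8]=[CH:5]1`

`CO[B:7](OC)[C@H:6]1[CH:3]=[CH:5][CH:8]=[C:9]1c1ccncc1>>CO[B:7](OC)[C@@H:3]1[CH:6]=[C:9](c2ccncc2)[CH:8]=[CH:5]1`

The two reactions shown share their class: either one, taken from left to right as drawn, is a [1,5]-sigmatropic shift of a boryl group around a cyclopentadiene ring.

The cyanomethyl member and the 4-pyridyl member share a five-membered carbon ring, numbered alike, and a dimethoxyboryl group with its boron atom B7, and each has one molecule on the left-hand side and one on the right-hand side. On the left-hand side of each reaction, B7 is bonded to C6, the saturated ring carbon, which also carries one hydrogen. On the right-hand side, the saturated ring carbon is C3, and it carries B7 and one hydrogen. B7-C3 forms and B7-C6 breaks. C6-C9 rises to a double bond, and C5-C8 rises to a double bond. C3-C5 drops to a single bond, and C8-C9 drops to a single bond. The one group that is changed stands on C9: the cyanomethyl member has a methylene carbon bearing a cyano group there, and the 4-pyridyl member has a pyridine ring, joined through the carbon opposite its nitrogen. C9 is itself an atom whose bonds change. On the left-hand side, C9 is bonded directly to the boron-bearing C6, and the group sits next to that carbon. On the right-hand side, C6 stands between C9 and the boron-bearing C3, and the group sits two ring bonds from C3 along that path.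

A difference of 1.0 kcal/mol or less is too close to call; above that, the lower reaction energy is the more negative or less positive one; structures are not part of the comparison: reactants and products are the gas-phase ones in both media; a reaction energy is, for both members, the difference between the reactant and the product, each at its lowest located minimum, left-hand side subtracted from right-hand side; neither the kind of energy nor the level changes: each number is an electronic reaction energy at B3LYP-D3(BJ)/def2-SVP.

The cyanomethyl member has a reaction energy of 2.6 kcal/mol in the gas phase, the 4-pyridyl member one of 3.6 kcal/mol: a difference of 1.0 kcal/mol, too close to call.

In a conductor-like polarizable continuum model of toluene, 2.0 kcal/mol is computed as the reaction energy of the cyanomethyl member, 3.4 kcal/mol as that of the 4-pyridyl member; the two differ by 1.4 kcal/mol, with the cyanomethyl member the lower.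

The difference, the 4-pyridyl member's reaction energy less the cyanomethyl member's, is itself a reaction energy: that of a formal exchange, the 4-pyridyl member's reaction run forwards and the cyanomethyl member's run backwards.

Putting the conductor-like model of toluene in place of the gas phase shifts the cyanomethyl member's reaction energy by -0.6 kcal/mol and the 4-pyridyl member's by -0.2 kcal/mol: the difference goes from +1.0 kcal/mol to +1.4 kcal/mol, a change of 0.4 kcal/mol.

For 65 counted pairs from 50 reactions of the class, the median sizes are 0.1 kcal/mol for the shift of a reaction energy and 0.2 kcal/mol for the change of a difference; in eight pairs out of ten the change stays at 0.4 kcal/mol or less; of 47 pairs with a lower member in the gas phase, that member is still the lower in the conductor-like model of toluene in 46, the other one in none, and the call is too close in 1; this pair is one of the pairs counted for the class.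

For a pair of the class that was not counted, estimate the difference in the conductor-like model of toluene by the one in the gas phase; eight times out of ten the two lie within 0.4 kcal/mol; the ranking is kept in 46 of 47 ranked pairs; for a single reaction energy the median shift, 0.1 kcal/mol, is not above the 0.2 kcal/mol by which a difference changes; the accuracy of the continuum model is not what these counts test.

For this pair the rule is off by 0.4 kcal/mol, a miss within the 0.4 kcal/mol that covers eight pairs in ten; and a ranking is possible in the conductor-like model of toluene (the cyanomethyl member lower) but not in the gas phase.

How often such an estimate holds was counted on some computed cases of the class; for further cases it may hold less often.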